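`[CH:9]#[N+:4][CH2-:3].C[C:2](C)=[CH:1]C=O>>C[C:2]1(C)[CH2:3][N:4]=[CH:9][C@H:1]1C=O`

`[CH:9]#[N+:4][CH2-:3].CC(=O)O[CH:1]=[C:2](C)C>>CC(=O)O[C@H:1]1[CH:9]=[N:4][CH2:3][C:2]1(C)C`

The two reactions drawn here belong to one class: read from left to right, each is a 1,3-dipolar cycloaddition of a nitrile ylide to an alkene.

The formyl member and the acetoxy member differ in one group, the one on C1: the formyl member has a formyl group there, bonded through its carbon, and the acetoxy member has an acetoxy group, bonded through an oxygen. The changed group stands directly on C1, an atom that gains a bond. The rest of the drawing is shared. The nitrile ylide is the same small molecule in both reactions: C9 carries one hydrogen and a triple bond to N4, N4 bears the positive charge, and C3 is a methylene end with the negative charge. The alkene partner has a double bond between C1 and C2, with two methyl groups on C2 and one hydrogen on C1. Two bonds form, C9-C1 and C3-C2, and no bond breaks as drawn. C1-C2 drops to a single bond. The carbon-nitrogen triple bond of the ylide ends as a double bond, and both formal charges are gone. Each product is a five-membered ring with one nitrogen in it. The formyl or acetoxy group stays on C1 of that ring, and the two methyl groups stay on C2.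

Each structure is optimised at B3LYP-D3(BJ)/def2-SVP, and the harmonic frequencies are computed on it at the same level; two barriers that lie 1.0 kcal/mol or less apart count as too close to call; both members' barriers are counted from the separated molecules; the level and the medium stay the same throughout: B3LYP-D3(BJ)/def2-SVP, in the gas phase; 298.15 K and 1 atm, ideal gas, are the conditions of the free energies; the free energy, unlike the electronic energy, counts that two separate molecules give up free motion to reach one saddle point.

For the formyl member the barrier in electronic energy is 3.3 kcal/mol, for the acetoxy member it is 8.8 kcal/mol: the two lie 5.5 kcal/mol apart, and the formyl member has the lower barrier.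

In free energy, the formyl member has a barrier of 17.6 kcal/mol and the acetoxy member one of 22.4 kcal/mol; the formyl member's is the lower by 4.8 kcal/mol.

The change from electronic energy to free energy moves the formyl member's barrier by +14.3 kcal/mol and the acetoxy member's by +13.6 kcal/mol; with its sign, as the acetoxy member's barrier less the formyl member's, the gap reads +5.5 kcal/mol and then +4.8 kcal/mol: a move of 0.7 kcal/mol.

Over 84 counted pairs, made of 96 reactions of this class, the median size of a barrier's move is 13.1 kcal/mol, that of a gap's move 0.3 kcal/mol; 0.7 kcal/mol or less is the move of eight gaps in ten; where the gap is called in electronic energy, in 57 pairs, the order holds in free energy in 55, turns in none and is too close to call in 2; this pair is among those counted.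

For a further pair of this class, the estimate of the gap in free energy is the gap in electronic energy, to within 0.7 kcal/mol in eight cases of ten; the barriers themselves move at least twice as far: 13.1 kcal/mol in the median against 0.3 kcal/mol; these numbers leave aside how near the harmonic treatment comes to the truth.

Here the gap moves by 0.7 kcal/mol, which is within the allowance of 0.7 kcal/mol; the pair's order holds: the formyl member has the lower barrier in electronic energy and in free energy.

How often such an estimate holds was counted on some computed cases of the class; for further cases it may hold less often.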